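`C[C:8]#[N+:6][O-:9].CSC1=CC(=O)[CH:2]=[CH:4]C1=O`

Five atoms make the ring where the bonds change: C8, N6, O9, C4 and C2. I want them on the page, so I write the reaction out as drawn: `C[C:8]#[N+:6][O-:9].CSC1=CC(=O)[CH:2]=[CH:4]C1=O>>CSC1=CC(=O)[C@@H:2]2[C:8](C)=[N:6][O:9][C@@H:4]2C1=O`. As drawn, from left to right, this step is a 1,3-dipolar cycloaddition of a nitrile oxide to an alkene.

I start on the left. The methyl group sits on C8. C8 is bonded to N6 by a triple bond. N6 carries the formal plus charge. O9 carries the formal minus charge and is bonded to N6 alone. That is the chain of three atoms in the ring I named.

Now the right partner. It is a six-membered ring with two carbonyl groups. C2 and C4 are joined by a double bond, and each of them is bonded to a carbonyl carbon. The ring has a second double bond, and that one carries the methylthio group on one of its carbons. I check that bond in the drawn product: it is still there, unchanged. So C2 and C4 are the two atoms that take part from this partner.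

Now I read the right side of the arrow. C8-C2 forms. O9-C4 forms. So two bonds form, and no drawn bond breaks. C2-C4 drops to a single bond. C8-N6 is drawn as a double bond on that side. The product holds a five-membered ring fused to the six-membered one. C2 and C4 are shared by both rings.

The drawing stops there. For the rest I need the calculation. I fix the setting now. Here the level is B3LYP-D3(BJ)/def2-SVP in the gas phase, energies are told in electronic energy and a barrier is measured from the complex of the two partners, save where something else is named. Bond orders are Wiberg bond orders in the IAO basis. Along the path the bonds change in one stage.

Where does the transition state lie? The transition state lies at 38% of the stretch of the path in which the bonds change. What stands at C8-C2 and O9-C4 there? The point at 38% of the stretch of the path in which the bonds change has an electronic energy at B3LYP-D3(BJ)/def2-SVP in the gas phase of 13.4 kcal/mol above the complex of the two partners, with 2.13 Å for C8-C2 (bond order 0.34), 2.26 Å for O9-C4 (0.24). How far have the two forming bonds come at that point? The two forming bonds have made 30% of their change in bond order at the transition state, on average: by that measure (under 40% early, over 60% late) it is early; where it lies on the way, in per cent of the stretch, is another measure. How high is the barrier? I take a 13.4 kcal/mol barrier at B3LYP-D3(BJ)/def2-SVP in the gas phase, in electronic energy, above the complex of the two partners. Beside it stands a 15.8 kcal/mol barrier at ωB97M-V/def2-TZVP//B3LYP-D3(BJ)/def2-SVP in the gas phase, in electronic energy, above the complex of the two partners.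

Now I read C8-C2 and O9-C4 once again, at the next point I need. The point at 98% of the stretch of the path in which the bonds change has an electronic energy at B3LYP-D3(BJ)/def2-SVP in the gas phase of 19.6 kcal/mol below the complex of the two partners, with 1.55 Å for C8-C2 (bond order 0.93), 1.60 Å for O9-C4 (0.82). At 98% of that stretch the path is not yet at its end: the energy there lies 5.1 kcal/mol above the minimum at the product end of the path. The calculation gives a -24.7 kcal/mol reaction energy at B3LYP-D3(BJ)/def2-SVP in the gas phase, in electronic energy, between the minima at the two ends of the path. This step's reaction energy is better taken from ωB97M-V/def2-TZVP, which on the same geometries gives -34.3 kcal/mol.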